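B: How much of the bond that closes this ring exists when the molecule stands at its transition state?

A: Start from the drawing: `CO[C:2](=[O:8])[N-:7][N+:6]#[C:5]c1ccccc1Cl>>CO[c:2]1[o:8][c:5](-c2ccccc2Cl)[n:6][n:7]1`. As drawn, from left to right, this step is a ring closure of an N-acyl nitrile imine to a 1,3,4-oxadiazole. The ring closes through the carbonyl oxygen of the alkoxycarbonyl group on nitrogen, not through that group's alkoxy oxygen.

B: Take me through the atoms. What sits where?

A: C5 carries a phenyl ring with a chlorine next to the point of attachment, and a triple bond joins it to N6. N6 bears the positive formal charge, N7 the negative one. N7 carries the carbonyl carbon C2, which holds O8 and a methoxy group. The product ring has five atoms and the product has no formal charges.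

B: Which bonds have to change?

A: C5-O8 forms. C2-O8 drops to a single bond, N7-C2 rises to a double bond, and C5-N6 drops to a double bond.

B: Does all of this run as one movement, or do the changes come one at a time? And how long is the new bond at the saddle point?

A: The optimised structure has C5-O8 at 2.20 Å at the transition state, against C5-O8 at 1.38 Å at the product end of the path.

B: How far has it come in bonding terms?

A: By bond order is meant the Wiberg bond order in the IAO basis, by charge the IAO charge, at B3LYP-D3(BJ)/def2-SVP. The saddle point shows C5-O8 with a bond order of 0.25 at the transition state, and C5-O8 has made 21% of its change in bond order. Around it stand C2-O8 with a bond order of 1.54, N7-C2 with a bond order of 1.19 and C5-N6 with a bond order of 2.16.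

B: What do the two ends of the new bond carry as charge?

A: The calculation starts with C5 with a charge of 0.10 e at the reactant end of the path, beside O8 with a charge of -0.49 e. Next come C5 with a charge of 0.21 e at the transition state and O8 with a charge of -0.47 e.

B: Where does that place the saddle point between the two ends, and what about my question on the movement?

A: This is an early transition state. As for the movement, along the path the bonds change in one stage.

B: How high is the climb, and where does the step end?

A: For the energies, read every energy as free energy (low modes after Grimme, 1 atm) at ωB97X-D/def2-SVP on geometries from B3LYP-D3(BJ)/def2-SVP in the gas phase unless the sentence names something else, and every barrier as measured from the reactant at its lowest located minimum. The calculation gives a barrier in free energy (low modes after Grimme, 1 atm) above the reactant at its lowest located minimum at ωB97X-D/def2-SVP//B3LYP-D3(BJ)/def2-SVP in the gas phase that comes to 10.3 kcal/mol. The step closes with a reaction energy of -24.7 kcal/mol in free energy (low modes after Grimme, 1 atm) between the reactant and the product, each at its lowest located minimum at ωB97X-D/def2-SVP//B3LYP-D3(BJ)/def2-SVP in the gas phase.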